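The forecaster thought of a hydrogen handed round a ring as soon as it saw the structures. I start there too, with what is drawn. The reactant is `C=C=C(C)CC(O)O`. With labels it reads `C=[C:2]=[C:6](C)[CH2:9][CH:4](O)[OH:8]`. H8 sits on O8. O8 is bonded to C4, C4 to C9, C9 to C6, C6 to C2. Close that chain through H8 and I have six atoms in a ring. The products are `[O:8]=[CH:4]O` and `C=[CH:2][C:6](=[CH2:9])C`. I go round the ring bond by bond. C2-H8 forms. O8-H8 breaks. C4-C9 breaks. C4-O8 rises to a double bond. C6-C9 rises to a double bond. C2-C6 drops to a single bond.

Now the forecast, before any number. The forecaster reasoned that a hydrogen on oxygen should be easier to give up than one on carbon. It reasoned that the second hydroxyl group on C4 would support the growing carbonyl. The forecaster argued that the allene would be eager to become a conjugated diene, and it expected the step to release energy. From all this it expected a barrier under that of a plain hydrocarbon version of the same step. On the hydrogen in flight, the forecaster pictured both of its partial bonds as stretched. The bond to oxygen should already be lengthened, and the new bond to carbon was expected to be still long. On the look of the saddle point, the forecaster thought that the energy release would pull it toward the reactant side. It reasoned that the breaking of the carbon-carbon bond would pull the other way. It concluded that the two pulls should leave a central transition state.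

I turn to the geometry. I take the arriving bond at the saddle point, and the optimised structure has C2-H8 measuring 1.31 Å at the transition state. For this bond, the forecast of 1.38 Å for C2-H8 is 0.07 Å longer than the calculated value and counts as a hit. Then the departing bond. It starts as O8-H8 measuring 0.97 Å at the reactant end of the path. At the top of the path I find O8-H8 measuring 1.30 Å at the transition state. The forecast of 1.22 Å for O8-H8 is 0.08 Å shorter than the calculated value and counts as a hit. The heavy-atom bond comes next, with C4-C9 measuring 1.54 Å at the reactant end of the path and then C4-C9 measuring 1.85 Å at the transition state.

How high is the climb? A convention is needed here: the level is M06-2X/def2-TZVP//B3LYP-D3(BJ)/def2-SVP in the gas phase and the energies are given in electronic energy, unless something else is named; a barrier is counted from the minimum at the reactant end of the path. The calculation gives a 39.5 kcal/mol barrier in electronic energy above the minimum at the reactant end of the path at M06-2X/def2-TZVP//B3LYP-D3(BJ)/def2-SVP in the gas phase. Set against that value, the blind forecast of 32.0 kcal/mol for the barrier in electronic energy above the minimum at the reactant end of the path at M06-2X/def2-TZVP//B3LYP-D3(BJ)/def2-SVP in the gas phase lies 7.5 kcal/mol under the calculated value. The other side of the path ends at a reaction energy of -14.1 kcal/mol in electronic energy between the minima at the two ends of the path at M06-2X/def2-TZVP//B3LYP-D3(BJ)/def2-SVP in the gas phase.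

How far have the bonds come at the top? One note on terms: bond orders are Wiberg bond orders in the IAO basis and charges are IAO charges, at B3LYP-D3(BJ)/def2-SVP. For the hydrogen, C2-H8 has covered 51% of the way to its product bond order at the transition state, and O8-H8 has covered 55% of the way to its product bond order. For the carbon skeleton, C4-C9 has covered 37% of the way to its product bond order. On average the three forming and breaking bonds stand at 48% of their change in bond order. As to where the saddle point lies, the blind forecast that the transition state would be central holds: this is a central transition state.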